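Which bonds have to be made and broken here, by their atom labels, in this reaction: `O=[N+]([O-])c1cccc([C@:1]2(C(F)(F)F)[CH2:3][C:9](=O)[O:5]2)c1>>O=[C:9]=[CH2:3].O=[N+]([O-])c1cccc([C:1](C(F)(F)F)=[O:5])c1`?

The step drawn here, read from left to right, is a [2+2] cycloreversion of a beta-lactone to a ketene and a carbonyl compound.

Start with the breaking: two bonds break, C3-C1 and O5-C9. Both are single bonds of the reactant, and you can trace its four-membered ring as C1, C3, C9, O5 and back to C1. What gets made? No pair of atoms gains a bond that it lacked. Instead, C3-C9 rises to a double bond, and C1-O5 rises to a double bond.

What sits on each reacting atom? C1 carries the trifluoromethyl group and a benzene ring, and that ring has a nitro group meta to C1. With C3 and O5 as well, C1 has four different partners, and the reactant is drawn with C1 as a stereocentre. C3 is a methylene carbon with two hydrogens. C9 carries a carbonyl oxygen outside the ring.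

And what do you have on the right-hand side? The fragment with C3 and C9 is the parent ketene, with no substituent on either carbon. The fragment with C1 and O5 is an aryl trifluoromethyl ketone, with O5 as its carbonyl oxygen, and it is drawn with no stereocentre.

Every barrier is taken from the reactant at its lowest located minimum; nothing was optimised in a solvent model: the gas-phase geometries are kept, and the energy in such a model is computed on them as they are; barriers are told in electronic energy, at B3LYP-D3(BJ)/def2-SVP. In a conductor-like polarizable continuum model of acetonitrile this step's barrier is 54.9 kcal/mol; in the SMD (solvation model based on density) continuum model of acetonitrile it is 55.6 kcal/mol; that makes a shift of +0.7 kcal/mol. Taking the 167 counted steps of the class together, the shifts centre on a median of +0.5 kcal/mol, with eight of ten inside +0.3 kcal/mol to +0.8 kcal/mol; this step belongs to those counted and lies within that span. Where a further step of this class comes in, add 0.5 kcal/mol to the value in the conductor-like model of acetonitrile, and the result estimates that step's barrier in the SMD model of acetonitrile, the margin being 0.3 kcal/mol, the farthest that the span runs from its median; what the margin covers is the shift's spread among the counted steps, not a model's error; at 0.3 kcal/mol the margin is over half of the median's 0.5 kcal/mol: the rule says which way the barrier shifts rather than how far. This step's barrier by the rule is 54.9 kcal/mol plus 0.5 kcal/mol, which is 55.4 kcal/mol; in the SMD model of acetonitrile the calculation finds 55.6 kcal/mol, a distance of 0.2 kcal/mol, inside the margin; without the 0.5 kcal/mol of the rule the gap is 0.7 kcal/mol.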